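The bonds that change can be read from the labelled reaction `C=[C:6]1NC(C)(N)[CH:8]([NH2:1])[CH2:3]1>>C=[C:6](NC(C)(N)[CH:8]=[CH2:3])[NH2:1]`. The reactant is a five-membered ring of four carbons and one nitrogen, carrying an exocyclic methylene group, a primary amino group on one ring carbon, and a methyl and a second amino group on the neighbouring carbon. The product is an open chain with a vinyl group. C6-N1 forms, C6-C3 breaks and N1-C8 breaks.

The Wiberg bond orders (IAO basis, at B3LYP-D3(BJ)/def2-SVP) of the bonds that change, each at the reactant end of the path, at the transition state and at the product end: C6-N1 0.00, 0.72, 1.11; C6-C3 0.99, 0.48, 0.00; N1-C8 1.02, 0.90, 0.00; C8-C3 0.99, 1.06, 1.96. C6 is the ring carbon that bears the exocyclic methylene group, and N1 is the nitrogen of the amino group attached to C8; at the transition state C6-N1, which forms, has gone through 65% of its change in bond order, the most among the bonds that form or break, and N1-C8, which breaks, through 12%, the least. A synchronicity of 1 would mean that the bonds that form or break (C6-N1, C6-C3 and N1-C8) have all gone through the same share of their change in bond order at the transition state; it is 0.64, and the bonds that only change their order are not counted in it.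

Atom by atom, the IAO charge, at B3LYP-D3(BJ)/def2-SVP, in e at the reactant end of the path, the transition state, the product end: C6 0.13, 0.22, 0.23; C3 -0.25, -0.50, -0.29; C8 -0.01, -0.02, -0.15; N1 -0.55, -0.26, -0.51. N1 stands between its old partner C8 and its new partner C6, while C3 is the ring methylene carbon that becomes the terminal carbon of the vinyl group; in the calculation, N1 is more positive at the transition state than at either end of the path: by 0.29 e than at the reactant end, by 0.25 e than at the product end; C3 is more negative at the transition state than at either end of the path: by 0.25 e than at the reactant end, by 0.21 e than at the product end. Reactant end of the path, transition state, product end: in that order, the sum of the Wiberg orders of the changing bonds that end at one atom: N1 (C6-N1 and N1-C8): 1.02, 1.62, 1.11, the transition state's the highest of the three; C3 (C6-C3 and C8-C3): 1.98, 1.54, 1.96, the transition state's the lowest of the three. Where a labelled nitrogen or oxygen atom with two or more changing bonds is more positive at the transition state than at either end of the path, the sum of these bonds' orders is highest at the transition state, by 0.10 or more against both ends, in 97 of every 100 such atoms in the steps computed for this set as this one was, neither highest nor lowest by that much in 2, and lowest in 1; N1 belongs to the 97 with the highest sum at the transition state.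

With C6, N1, C8 and C3 as a ring of four atoms at the transition state, the migration of the amino group and the opening of the ring carry a 91.2 kcal/mol barrier in electronic energy above the minimum at the reactant end of the path at ωB97M-V/def2-TZVP//B3LYP-D3(BJ)/def2-SVP in the gas phase.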